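On the left of `C[N+:3](=[CH2:7])[N-:9]C(=O)C(F)(F)F.c1cc([C:2]#[CH:5])ccn1>>C[N:3]1[CH2:7][C:2](c2ccncc2)=[CH:5][N:9]1C(=O)C(F)(F)F`, N3 carries a methyl group and a double bond to the methylene carbon C7, and it bears the formal positive charge; N9, bonded to N3, bears the formal negative charge and a trifluoroacetyl group. In the alkyne, C2 carries a pyridine ring and C5 is the terminal carbon with one hydrogen.

As drawn, from left to right, this step is a 1,3-dipolar cycloaddition of an azomethine imine to an alkyne.

As drawn, C7-C2 forms and N9-C5 forms: the methylene end bonds to the carbon bearing the pyridine ring, and N9 bonds to the terminal carbon. The product holds a five-membered ring of N3, C7, C2, C5 and N9. C7-N3 drops to a single bond, and the triple bond C2-C5 ends as a double bond in the ring. The methyl group stays on N3, the trifluoroacetyl group stays on N9, the pyridine ring stays on C2, and the product shows no formal charges.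

The saddle point of this step and the minima on both sides were optimised at B3LYP-D3(BJ)/def2-SVP; every other level named below is a single point on those structures. What barrier does each level give for this one saddle point? And how far does each number lie from the value at the geometry's own level?

Barriers are counted from the separated molecules; unless something else is named they are given in electronic energy, in the gas phase, at B3LYP-D3(BJ)/def2-SVP. The geometry's own level yields a barrier of 6.6 kcal/mol above the separated molecules, in electronic energy at B3LYP-D3(BJ)/def2-SVP in the gas phase. The first single point returns a barrier of 14.2 kcal/mol above the separated molecules, in electronic energy at B3LYP/6-31G(d)//B3LYP-D3(BJ)/def2-SVP in the gas phase. The second returns a barrier of 5.9 kcal/mol above the separated molecules, in electronic energy at B3LYP-D3(BJ)/6-31G(d)//B3LYP-D3(BJ)/def2-SVP in the gas phase. The third brings a barrier of 13.1 kcal/mol above the separated molecules, in electronic energy at M06-2X/def2-TZVP//B3LYP-D3(BJ)/def2-SVP in the gas phase. The fourth brings a barrier of 11.9 kcal/mol above the separated molecules, in electronic energy at ωB97X-D/6-311+G(d,p)//B3LYP-D3(BJ)/def2-SVP in the gas phase.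

Now the reaction energies, in the same order of levels. The geometry's own level yields a reaction energy between the separate, relaxed molecules of the two sides, in electronic energy at B3LYP-D3(BJ)/def2-SVP in the gas phase that comes to -62.3 kcal/mol. The first single point returns a reaction energy between the separate, relaxed molecules of the two sides, in electronic energy at B3LYP/6-31G(d)//B3LYP-D3(BJ)/def2-SVP in the gas phase that comes to -54.3 kcal/mol. The second returns a reaction energy between the separate, relaxed molecules of the two sides, in electronic energy at B3LYP-D3(BJ)/6-31G(d)//B3LYP-D3(BJ)/def2-SVP in the gas phase that comes to -62.4 kcal/mol. The third brings a reaction energy between the separate, relaxed molecules of the two sides, in electronic energy at M06-2X/def2-TZVP//B3LYP-D3(BJ)/def2-SVP in the gas phase that comes to -56.6 kcal/mol. The fourth brings a reaction energy between the separate, relaxed molecules of the two sides, in electronic energy at ωB97X-D/6-311+G(d,p)//B3LYP-D3(BJ)/def2-SVP in the gas phase that comes to -59.8 kcal/mol.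

The shifts of the barrier against the geometry's own level come in that order too. For the first single point, in electronic energy in the gas phase, the change from B3LYP-D3(BJ)/def2-SVP to B3LYP/6-31G(d)//B3LYP-D3(BJ)/def2-SVP raises the barrier, counted from the separated molecules, by 7.6 kcal/mol. For the second, in electronic energy in the gas phase, the change from B3LYP-D3(BJ)/def2-SVP to B3LYP-D3(BJ)/6-31G(d)//B3LYP-D3(BJ)/def2-SVP moves the barrier, counted from the separated molecules, by 0.7 kcal/mol, which counts as about the same. For the third, in electronic energy in the gas phase, the change from B3LYP-D3(BJ)/def2-SVP to M06-2X/def2-TZVP//B3LYP-D3(BJ)/def2-SVP raises the barrier, counted from the separated molecules, by 6.5 kcal/mol. For the fourth, in electronic energy in the gas phase, the change from B3LYP-D3(BJ)/def2-SVP to ωB97X-D/6-311+G(d,p)//B3LYP-D3(BJ)/def2-SVP raises the barrier, counted from the separated molecules, by 5.3 kcal/mol.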